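Read the left side of `C=C(N(C)C(C)=O)/[CH:2]=[CH:3]\[CH:8]=[CH:4]/[CH3:7]>>C=C(N(C)C(C)=O)[CH2:2]/[CH:3]=[CH:8]\[CH:4]=[CH2:7]` from its methyl end. C7 is that methyl carbon, it carries H7, and it is joined to C4. From C4 the chain runs through C8 and C3 to C2, with a double bond between C4 and C8, a single bond between C8 and C3, and a double bond between C3 and C2. Next to C2 stands a carbon that bears a terminal methylene and the amide nitrogen, and that nitrogen carries a methyl and an acetyl group. On the right side the former H7 sits on C2 and C7 is a terminal methylene. H7-C7 breaks and H7-C2 forms. C7-C4 rises to a double bond, C8-C3 rises to a double bond, C4-C8 drops to a single bond and C3-C2 drops to a single bond.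

As drawn, from left to right, this step is a [1,5]-sigmatropic hydrogen shift.

The forecaster reasoned from a plain diene with a methyl end. It reasoned that a strong carbon-hydrogen bond would have to be partly broken at the saddle point and that the chain would have to fold. It assumed that the reactant already held its inner double bonds in the cis arrangement that the shift needed, so that little conformational cost would be added. It thought the nitrogen-bearing vinyl group might take a small amount off the barrier by delocalization. The forecaster concluded that the barrier should lie close to that of the plain diene.

The forecaster reasoned that the product would lose conjugation at C2 and would trade the internal alkene at C4 for a terminal vinyl at C7, both at a cost. It expected some relief for the all-cis triene when C2 turned tetrahedral. It concluded that the product should end up above the reactant on balance.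

Any barrier needs a stated count. What follows is electronic energy at ωB97M-V/def2-TZVP on geometries from B3LYP-D3(BJ)/def2-SVP in the gas phase, with each barrier counted from the reactant at its lowest located minimum, wherever nothing else is named. For this shift of H7 the calculation gives a 41.5 kcal/mol barrier above the reactant at its lowest located minimum, in electronic energy at ωB97M-V/def2-TZVP//B3LYP-D3(BJ)/def2-SVP in the gas phase. For the height of the saddle point, the blind forecast of 33.0 kcal/mol for the barrier in electronic energy above the reactant at its lowest located minimum at ωB97M-V/def2-TZVP//B3LYP-D3(BJ)/def2-SVP in the gas phase lies 8.5 kcal/mol under the calculated value.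

That number hangs on where the count starts. The path itself begins at a minimum of its own. The path then shows a 37.7 kcal/mol barrier above the minimum at the reactant end of the path, in electronic energy at ωB97M-V/def2-TZVP//B3LYP-D3(BJ)/def2-SVP in the gas phase.

A second choice is the method. The structures stay as they are and only the energy method changes. The barrier in electronic energy above the reactant at its lowest located minimum in the gas phase, always with the saddle point and the minima on both sides as optimised at B3LYP-D3(BJ)/def2-SVP, comes to 40.1 kcal/mol at B3LYP-D3(BJ)/def2-SVP, 43.0 kcal/mol at B3LYP/6-31G(d), 41.8 kcal/mol at M06-2X/def2-TZVP, 37.9 kcal/mol at PBE0-D3(BJ)/def2-SVP and 41.5 kcal/mol at ωB97M-V/def2-TZVP. Taken one at a time, going from B3LYP-D3(BJ)/def2-SVP to B3LYP/6-31G(d)//B3LYP-D3(BJ)/def2-SVP, in electronic energy in the gas phase, raises the barrier, counted from the reactant at its lowest located minimum, by 2.9 kcal/mol. Next, going from B3LYP-D3(BJ)/def2-SVP to M06-2X/def2-TZVP//B3LYP-D3(BJ)/def2-SVP, in electronic energy in the gas phase, raises the barrier, counted from the reactant at its lowest located minimum, by 1.7 kcal/mol. Last, going from B3LYP-D3(BJ)/def2-SVP to PBE0-D3(BJ)/def2-SVP//B3LYP-D3(BJ)/def2-SVP, in electronic energy in the gas phase, lowers the barrier, counted from the reactant at its lowest located minimum, by 2.2 kcal/mol.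

Now to where the step leads. The path has a reaction energy of 1.9 kcal/mol between the minima at the two ends of the path, in electronic energy at ωB97M-V/def2-TZVP//B3LYP-D3(BJ)/def2-SVP in the gas phase. The optimisation has a reaction energy of 3.8 kcal/mol between the minima at the two ends of the path, in electronic energy at B3LYP-D3(BJ)/def2-SVP in the gas phase. The step has a reaction energy of 2.6 kcal/mol between the reactant and the product, each at its lowest located minimum, in electronic energy at ωB97M-V/def2-TZVP//B3LYP-D3(BJ)/def2-SVP in the gas phase. The blind forecast of 4.0 kcal/mol for the reaction energy in electronic energy between the reactant and the product, each at its lowest located minimum at ωB97M-V/def2-TZVP//B3LYP-D3(BJ)/def2-SVP in the gas phase lies 1.4 kcal/mol over the calculated value and counts as a hit.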